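`CO[C:2](C)=[C:3]=O.C1CC1[CH:6]=[O:7]>>CO[C@:2]1(C)[C:3](=O)[O:7][C@@H:6]1C1CC1`

`CC(C)[C:2](C)=[C:3]=O.C1CC1[CH:6]=[O:7]>>CC(C)[C@@:2]1(C)[C:3](=O)[O:7][C@H:6]1C1CC1`

Taken from left to right as drawn, the one reaction is a [2+2] cycloaddition of a ketene with a carbonyl compound to a beta-lactone and so is the other.

The methoxy member and the isopropyl member start from the same aldehyde, with a cyclopropyl group and a hydrogen on C6 and a double bond between C6 and O7. Each pairs it with a ketene, in which C2 is doubly bonded to C3, C3 is doubly bonded to its own oxygen, and C2 carries a methyl group. So two separate molecules stand on the left-hand side of each reaction, and one stands on the right-hand side: a four-membered lactone ring made up of C2, C3, O7 and C6. The right-hand side has two bonds that the left-hand side lacks: C2-C6 and C3-O7 form. C2-C3 drops to a single bond, and C6-O7 drops to a single bond. The one group that is changed stands on C2: a methoxy group, joined through its oxygen, in the methoxy member, and an isopropyl group, joined through its branching carbon, in the isopropyl member. On both sides it sits directly on an atom whose bonds change: on the left on the ketene carbon C2, on the right on the ring carbon C2, now bonded to C3 and C6.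

The level B3LYP-D3(BJ)/def2-SVP and electronic energy are common to the four reaction energies; lower means further towards the negative; at 1.0 kcal/mol or less apart, two reaction energies are too close to call; reactants and products keep their gas-phase structures, and the solvent model is applied to these in a single-point calculation; for both members the reaction energy is taken between the separate, relaxed molecules of the two sides, right-hand side less left-hand side.

In the gas phase, -39.4 kcal/mol is computed as the reaction energy of the methoxy member, -31.4 kcal/mol as that of the isopropyl member: a difference of 8.0 kcal/mol, and the methoxy member lies lower.

The methoxy member's reaction energy in a conductor-like polarizable continuum model of acetonitrile amounts to -39.3 kcal/mol, the isopropyl member's to -31.2 kcal/mol; the difference comes to 8.1 kcal/mol, and the lower value belongs to the methoxy member.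

Subtracting the methoxy member's reaction energy from the isopropyl member's gives the energy of a formal exchange: the isopropyl member's reaction forwards, the methoxy member's backwards.

From the gas phase to the conductor-like model of acetonitrile, +0.1 kcal/mol is the shift of the methoxy member's reaction energy and +0.2 kcal/mol that of the isopropyl member's; the difference between the two changes by 0.1 kcal/mol, from +8.0 kcal/mol to +8.1 kcal/mol.

The count for this class covers 461 pairs built from 357 reactions: a reaction energy shifts by 0.5 kcal/mol in the median, a difference by 0.3 kcal/mol (sizes only); eight in ten differences change by 0.8 kcal/mol at most; of 393 pairs with a lower member in the gas phase, that member is still the lower in the conductor-like model of acetonitrile in 383, the other one in none, and the call is too close in 10; this pair was itself counted.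

If the pair is a new one of this class, the difference in the conductor-like model of acetonitrile can be put equal to the one in the gas phase, a rule that is off by 0.8 kcal/mol or less eight times out of ten; of the 393 ranked pairs the ranking survives in 383; single reaction energies are shifted more, but less than twice as much: 0.5 kcal/mol against 0.3 kcal/mol in the median; agreement between the two settings is counted; the accuracy of the continuum model is a separate matter.

For this pair the rule is off by 0.1 kcal/mol, a miss within the 0.8 kcal/mol that covers eight pairs in ten; in the gas phase as in the conductor-like model of acetonitrile, the lower reaction energy belongs to the methoxy member.

How often such an estimate holds was counted on some computed cases of the class; for further cases it may hold less often.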